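`C[C:5](=[O:3])[SiH2:8]c1ccc(Br)cc1`

What does this step do to the bonds among C5, O3 and Si8, and what molecule stands on each side of it? C5 carries a methyl group and is doubly bonded to O3, and its third partner is Si8, which bears two hydrogens and a benzene ring with a bromine para to silicon: `C[C:5](=[O:3])[SiH2:8]c1ccc(Br)cc1>>C[C:5][O:3][SiH2:8]c1ccc(Br)cc1`. The step drawn here, read from left to right, is a 1,2-shift of silicon from carbon to oxygen in an acylsilane. On the left stands a neutral acylsilane: C5 is a carbonyl carbon with three partners, O3 is a terminal oxygen bonded to C5 alone, and Si8 has four single bonds, to C5, to the ring carbon and to its two hydrogens. On the right stands a neutral isomer of it. Its chain runs from the methyl carbon through C5 and O3 to Si8, and O3 is now a bridge between carbon and silicon. C5 there has two partners, the methyl carbon and O3, and bears no hydrogen: it is a carbene carbon as drawn, with no formal charge. Si8-O3 is the new bond on the product side. Si8-C5 is lost: Si8 passes from C5 to O3. C5-O3 drops to a single bond. Each reaction energy is taken between the reactant and the product, each at its lowest located minimum; one set of geometries, optimised at B3LYP-D3(BJ)/def2-SVP, serves both levels; the energies are electronic, in the gas phase. For this step the calculation gives a reaction energy of 31.8 kcal/mol at B3LYP/def2-SVP and of 32.7 kcal/mol at B3LYP-D3(BJ)/def2-SVP; the shift is +0.9 kcal/mol. Among the 105 steps counted for this class, the same change of level shifts the reaction energy by +1.8 kcal/mol in the median, by +0.9 kcal/mol to +2.8 kcal/mol in eight of ten; this step is among those counted and lies at the lower end of that span. As to a further step of the class, add 1.8 kcal/mol to its reaction energy at B3LYP/def2-SVP to estimate the one at B3LYP-D3(BJ)/def2-SVP, allowing 1.0 kcal/mol (how far that span reaches from its median); that margin is on the change of level alone. On this step: 31.8 kcal/mol plus 1.8 kcal/mol gives 33.6 kcal/mol; at B3LYP-D3(BJ)/def2-SVP the calculation gives 32.7 kcal/mol, a gap of 0.9 kcal/mol, inside the margin.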